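A: One group changes. The isopropyl member starts from `[CH2:2]=[C:8]([CH2:1][B-:6](F)(F)[N+:5](=[CH2:7])C)C(C)C`, the 3-cyanophenyl member from `[CH2:2]=[C:8]([CH2:1][B-:6](F)(F)[N+:5](=[CH2:7])C)c1cccc(C#N)c1`, and the group on C8 is all that separates them.

B: Where does C8 stand relative to the reacting atoms?

A: Take the step as drawn for the isopropyl member: `CC(C)[C:8](=[CH2:2])[CH2:1][B-:6](F)(F)[N+:5](C)=[CH2:7]>>CC(C)[C:8]([CH2:2][CH2:7][N:5](C)[B:6](F)F)=[CH2:1]`. C2-C7 forms and C1-B6 breaks. C8 is bonded to both C1 and C2, so the group sits next to the two atoms that change their partners, on neither of them.

B: Two questions, then. How high is the barrier for each member, and what happens at the two bonds at the saddle point?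

A: The barrier comes up now. What follows is electronic energy at ωB97M-V/def2-TZVP on geometries from B3LYP-D3(BJ)/def2-SVP in the gas phase, with each barrier counted from the reactant at its lowest located minimum, wherever nothing else is named. The calculation finds that from the 3-cyanophenyl member to the isopropyl member the barrier in electronic energy above the reactant at its lowest located minimum at ωB97M-V/def2-TZVP//B3LYP-D3(BJ)/def2-SVP in the gas phase goes down by 2.3 kcal/mol, from 8.9 kcal/mol to 6.6 kcal/mol.

B: Now the saddle points. Take C2-C7, at the methylene end of the double bond on C8, and then C1-B6, at the other neighbour of C8. What do they look like in each member?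

A: Bond orders are Wiberg bond orders in the IAO basis, at B3LYP-D3(BJ)/def2-SVP. In the optimised structures, the two members are about the same in the C2-C7 distance, the C1-B6 distance, the share of its change in bond order that C2-C7 has made and the share of its change in bond order that C1-B6 has made, all at the transition state.

B: Within each member, which of the two bonds has come further?

A: At the transition state of the isopropyl member, C2-C7 is further along than C1-B6, and at the transition state of the 3-cyanophenyl member, C1-B6 is less advanced than C2-C7.

B: Where on the path does the saddle point stand?

A: Along the path, the transition state is early in both members.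

B: And where does the step end?

A: As drawn, C8-C1 rises to a double bond and C2-C8 and N5-C7 drop to single bonds, which gives `C=C(CCN(C)B(F)F)C(C)C` for the isopropyl member. For the whole step, the reaction energy in electronic energy between the reactant and the product, each at its lowest located minimum at ωB97M-V/def2-TZVP//B3LYP-D3(BJ)/def2-SVP in the gas phase for the isopropyl member, -25.0 kcal/mol, is lower than that for the 3-cyanophenyl member, -23.8 kcal/mol.

B: And the barriers with the method that made the geometries?

A: With that method, the barrier in electronic energy above the reactant at its lowest located minimum at B3LYP-D3(BJ)/def2-SVP in the gas phase for the 3-cyanophenyl member, 4.7 kcal/mol, and that for the isopropyl member, 3.7 kcal/mol, are about the same.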